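`C1CC1C1CC[C:4](=[O+:5][O-:9])[CH2:1]C1`

The bond H1-O9 has to be made and the bond H1-C1 has to be broken in `C1CC1C1CC[C:4](=[O+:5][O-:9])[CH2:1]C1>>C1CC1[C@@H]1CC[C:4]([O:5][OH:9])=[CH:1]C1`. The step drawn here, read from left to right, is a 1,4-shift of a hydrogen from the syn alkyl group of a carbonyl oxide to its end oxygen. What is the reactant, then? You have a six-membered carbocycle with a cyclopropyl group on the ring carbon opposite C4. C4 carries the exocyclic unit: it is double-bonded to O5, and O5 is single-bonded to O9. Where do the formal charges stand? O5 carries the plus and O9 the minus. And what sits at C1? It is a ring methylene joined directly to C4, with H1 as one of its two hydrogens. C4 bears no hydrogen at all, and between C1 and O9 stand C4 and O5. What is new in the product? The former H1 now sits on O9, which gives the chain C4-O5-O9-H1. C1-C4 rises to a double bond, C4-O5 drops to a single bond, and both formal charges are gone. C1 now bears one hydrogen. The two barriers are taken from the reactant at its lowest located minimum; one level serves throughout, B3LYP-D3(BJ)/def2-SVP in the gas phase, for geometries and harmonic frequencies too; in this class one molecule passes through the saddle point. No vibration is ever at rest; what all of them keep at absolute zero is the zero-point energy, and its change enters the barrier. This step shows 15.2 kcal/mol as electronic barrier and 12.5 kcal/mol with zero-point energy, hence a correction of -2.7 kcal/mol. Four in five corrections among 63 counted steps of this class fall between -3.1 kcal/mol and -2.4 kcal/mol; the median is -2.7 kcal/mol; the step told here lies inside that range. The rule to carry over: electronic barrier less 2.7 kcal/mol gives the barrier with zero-point energy, within 0.4 kcal/mol for at least four in five counted steps. Applied here the rule yields 12.5 kcal/mol, the calculation 12.5 kcal/mol; that leaves 0.0 kcal/mol, which is inside the margin.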